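Look at the board with me and read this step slowly: `COC(=O)[C:10]1=[CH:3][C@H:8]2[C:9](=O)[O:4][C@@H:5]1[C:11](C)=[C:7]2OC>>COC(=O)[c:10]1[cH:3][cH:8][c:7](OC)[c:11](C)[cH:5]1.O=[C:9]=[O:4]`. The forecaster thought that the lactone bridge would leave as carbon dioxide and that the six-membered carbocycle left behind would become a benzene ring. The step drawn here, read from left to right, is a retro-Diels-Alder loss of carbon dioxide from the bicyclic adduct of a 2-pyrone and an alkyne.

What can you read off the drawing by eye? On the left you have a six-membered carbon ring of C10, C3, C8, C7, C11 and C5, with two double bonds drawn in it, C3-C10 and C7-C11. Across that ring runs a bridge of two atoms: C9, which carries a carbonyl oxygen, is bonded to C8, O4 is bonded to C5, and C9 is bonded to O4. C7 carries a methoxy group, C11 a methyl group and C10 an ester group. Which bonds must go? Two break, C8-C9 and C5-O4, and on the right stand the substituted benzene ring and carbon dioxide.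

Now follow the forecaster through the rest. How should the ring behave on the way out? The forecaster reasoned that both breaking bonds should already be stretched for the ring to flatten. The forecaster guessed one length for C8-C9 and one for C5-O4 at the transition state. The forecaster concluded that the transition state would be central. And the height of the climb? The forecaster judged that losing carbon dioxide from a bridged lactone should need heating. The forecaster reasoned that the methoxy group on C7 and the ester group on C10 would both stabilise charge developing in the loosening ring and that they would lower the barrier. It guessed one figure for that barrier.

Time to open the calculation. Energies are given in electronic energy at B3LYP-D3(BJ)/def2-TZVP//B3LYP-D3(BJ)/def2-SVP in the gas phase, unless something else is named, and a barrier is counted from the reactant at its lowest located minimum. Begin with the balance of the whole step, left side of the arrow against right: the calculation places a reaction energy of -55.0 kcal/mol in electronic energy between the separate, relaxed molecules of the two sides at B3LYP-D3(BJ)/def2-TZVP//B3LYP-D3(BJ)/def2-SVP in the gas phase. How high is the pass on the way there? Computed, the step has a barrier of 9.4 kcal/mol in electronic energy above the reactant at its lowest located minimum at B3LYP-D3(BJ)/def2-TZVP//B3LYP-D3(BJ)/def2-SVP in the gas phase. The blind forecast of 27.0 kcal/mol for the barrier in electronic energy above the reactant at its lowest located minimum at B3LYP-D3(BJ)/def2-TZVP//B3LYP-D3(BJ)/def2-SVP in the gas phase came out 17.6 kcal/mol too high.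

Now walk along the carbon-carbon bond. The optimised structures have a C8-C9 distance of 1.55 Å at the reactant end of the path and a C8-C9 distance of 1.70 Å at the transition state. The forecast of 2.20 Å for C8-C9 came out 0.50 Å too long.

And on the oxygen side of the bridge? The calculation holds a C5-O4 distance of 1.47 Å at the reactant end of the path and a C5-O4 distance of 1.91 Å at the transition state. The forecast of 2.10 Å for C5-O4 came out 0.19 Å too long.

To compare the two bonds you need a common scale. The bond orders are of Wiberg's kind, in the IAO basis and the charges are IAO charges, at B3LYP-D3(BJ)/def2-SVP. The bond order of C8-C9 at the transition state, 0.70, is larger than that of C5-O4, 0.46. Look at the ring as well. The ring holds a C3-C10 bond order of 1.68 at the transition state, a C7-C11 bond order of 1.53 and a C8-C3 bond order of 1.08. Within the bridge the calculation has an O4-C9 bond order of 1.38. What about the oxygen atom itself? O4 carries a charge of -0.33 e on O4 at the reactant end of the path and a charge of -0.40 e on O4 at the transition state.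

Which bond moves sooner along the path, and does the path split into stages? Along the path the bonds change in one stage, and along the path C5-O4 changes before C8-C9. How far have the two breaking bonds come by the transition state? C8-C9 has covered 22% of the way to its product bond order at the transition state, and C5-O4 has covered 47% of the way to its product bond order. The two breaking bonds have made 34% of their change in bond order on average. The blind forecast that the transition state would be central does not hold: the transition state is early. With the geometries unchanged, a better level, ωB97M-V/def2-TZVP, gives this step a barrier of 15.0 kcal/mol and a reaction energy of -46.8 kcal/mol.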